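Let us put the reactant on the board, `O=[N+]([O-])/[CH:4]=[CH:1]\[O:6][CH2:9][CH:3]=[CH2:7]`, and read what sits where. O6 is an ether oxygen. On one side it carries the methylene carbon C9, which continues into the vinyl pair C3 and C7, with C7 as the terminal methylene end. On the other side O6 is bound to C1, and C1 is double-bonded to C4. C4 bears the nitro group and one hydrogen. Counting round, C4, C1, O6, C9, C3 and C7 make a chain of six atoms whose two ends, C4 and C7, are unbonded in the reactant.

Now the product, `O=[N+]([O-])[C@@H:4]([CH2:7][CH:3]=[CH2:9])[CH:1]=[O:6]`. C4-C7 forms, and O6-C9 breaks. C1-O6 rises to a double bond, so C1 ends as the aldehyde carbon. C9-C3 rises to a double bond, so the terminal alkene now ends at C9. C4-C1 drops to a single bond, and C3-C7 drops to a single bond. C4 becomes a stereocentre that holds the nitro group, the aldehyde group, the new allyl chain and a hydrogen. At the transition state the reacting atoms form a ring of six atoms, and the calculation has it as a boat.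

What do we want to know? Do the new carbon-carbon bond and the old carbon-oxygen bond change together, or one after the other? Where on the path does the transition state lie? And how high is the climb?

Before we walk the path we fix our conventions. For the energies, what follows is electronic energy at B3LYP-D3(BJ)/def2-SVP in the gas phase wherever nothing else is named, with each barrier counted from the minimum at the reactant end of the path. For the bonding, the bond orders are of Wiberg's kind, in the IAO basis and the charges are IAO charges.

We start on the reactant side of the stretch and watch two distances, the gap between the chain ends C4 and C7 and the ether link from O6 to C9. In the calculation, 26% into the stretch of the path in which the bonds change, the electronic energy at B3LYP-D3(BJ)/def2-SVP in the gas phase stands at 24.6 kcal/mol above the minimum at the reactant end of the path; C4-C7 is 2.61 Å long (bond order 0.12), O6-C9 is 1.86 Å long (0.53).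

That raises the question of sequence for these two bonds. On this, along the path O6-C9 changes before C4-C7.

Next we look for the top. Where does it lie? We find that the transition state comes at 44% of the stretch of the path in which the bonds change. How high is it? The path's own top corresponds to a barrier of 28.0 kcal/mol in electronic energy above the minimum at the reactant end of the path at B3LYP-D3(BJ)/def2-SVP in the gas phase. A single-point energy on the same geometries gives a barrier of 32.7 kcal/mol in electronic energy above the minimum at the reactant end of the path at ωB97M-V/def2-TZVP//B3LYP-D3(BJ)/def2-SVP in the gas phase.

What remains is the product end of the stretch. There we look at the same two distances again, now asking how close C4 and C7 stand and how much bond order remains between O6 and C9. Computed there, 97% into the stretch of the path in which the bonds change, the electronic energy at B3LYP-D3(BJ)/def2-SVP in the gas phase stands at 2.3 kcal/mol above the minimum at the reactant end of the path; C4-C7 is 1.68 Å long (bond order 0.89), O6-C9 is 2.49 Å long (0.03).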